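Which bonds does the step `CCO/[CH:6]=[CH:1]/[CH2:2][S:8][C:4]#[N:9]>>CCO[C@@H:6]([CH:1]=[CH2:2])[N:9]=[C:4]=[S:8]` make and break, and where does this step stand in its class? An ethoxy group and one hydrogen sit on C6, one end of the C1-C6 double bond, while the methylene carbon C2 next to C1 carries S8, and S8 carries the cyano group of C4 and N9. The step drawn here, read from left to right, is a [3,3]-sigmatropic rearrangement of an allylic cyanate or thiocyanate to an isocyanate or isothiocyanate. The reactant `CCO/[CH:6]=[CH:1]/[CH2:2][S:8][C:4]#[N:9]` is an allylic thiocyanate with its ethoxy group on the alkene carbon remote from sulfur. The product `[CH2:2]=[CH:1][C@@H:6]([N:9]=[C:4]=[S:8])OCC` is an allylic isothiocyanate: C6 now carries hydrogen, the ethoxy group, N9 and a vinyl group made of C1 and C2, and it is drawn as a stereocentre of one defined configuration. The new bond is N9-C6, and S8-C2 is lost. C1-C6 drops to a single bond, and C2-C1 rises to a double bond. C4-S8 rises to a double bond, and N9-C4, triple in the reactant, is double in the product. One set of geometries, optimised at B3LYP-D3(BJ)/def2-SVP, serves both levels; electronic energies in the gas phase are used throughout; a reaction energy is the difference between the reactant and the product, each at its lowest located minimum. For this step the calculation gives a reaction energy of -6.7 kcal/mol at B3LYP-D3(BJ)/def2-SVP and of -1.0 kcal/mol at ωB97M-V/def2-TZVP; the shift is +5.7 kcal/mol. For this class (378 counted steps), the median shift is +5.6 kcal/mol and eight of ten fall between +2.3 kcal/mol and +8.8 kcal/mol; among those counted, this step lies inside that span. For a further step in this class, the class's rule gives that step's reaction energy at ωB97M-V/def2-TZVP as the one at B3LYP-D3(BJ)/def2-SVP plus 5.6 kcal/mol, give or take 3.3 kcal/mol, that span's farthest reach from its median; it is the shift's spread that the margin measures: how near either level comes to the true value is another matter. For this step the rule yields -6.7 kcal/mol plus 5.6 kcal/mol, that is -1.1 kcal/mol; at ωB97M-V/def2-TZVP the calculation gives -1.0 kcal/mol; the two values lie 0.1 kcal/mol apart, inside the margin.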